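The ring of atoms in which the bonds change is what we put on the board today, and the reaction as drawn is `C[C:8](C)=[N+:3]=[N-:4].CCOC(=O)C[C:5]#[CH:2]>>CCOC(=O)C[C:5]1=[CH:2][C:8](C)(C)[N:3]=[N:4]1`.

On the left, C8 carries two methyl groups and is joined by a double bond to N3, and N3 by a double bond to N4, with a formal positive charge on N3 and a formal negative charge on N4. In the partner, C2 carries the hydrogen of the triple bond, and C5 carries the methylene group that links it to the ethyl ester. We trace the atoms across the arrow. Two bonds form: C8-C2 forms at one end and N4-C5 forms at the other. On the right, C8-N3 drops to a single bond, and C2-C5, a triple bond on the left, stands as a double bond. At the saddle point, C8, N3, N4, C5 and C2 are the ring of five reacting atoms.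

As drawn, from left to right, this step is a 1,3-dipolar cycloaddition of a diazo compound to an alkyne.

We locate the saddle point and the minima on both sides at B3LYP-D3(BJ)/def2-SVP, in the gas phase. Every other level we bring in is a single point on those geometries. Two questions are open. How high is the barrier of this step? And how far does that number differ from one level to the next?

Energies are given in electronic energy at B3LYP-D3(BJ)/def2-SVP in the gas phase and a barrier is counted from the separated molecules, unless something else is named.

We take the shifts before the barriers themselves. Our first new level keeps the basis set of the geometry's own level and swaps the functional. From B3LYP-D3(BJ)/def2-SVP to PBE0-D3(BJ)/def2-SVP//B3LYP-D3(BJ)/def2-SVP the barrier, counted from the separated molecules, moves by 0.6 kcal/mol: the two values count as about the same; both barriers are in electronic energy in the gas phase. Next comes another functional, taken with two basis sets in turn. From B3LYP-D3(BJ)/def2-SVP to M06-2X/6-311+G(d,p)//B3LYP-D3(BJ)/def2-SVP the barrier, counted from the separated molecules, rises by 2.2 kcal/mol; both barriers are in electronic energy in the gas phase. With the second of its basis sets, from B3LYP-D3(BJ)/def2-SVP to M06-2X/def2-TZVP//B3LYP-D3(BJ)/def2-SVP the barrier, counted from the separated molecules, rises by 4.1 kcal/mol; both barriers are in electronic energy in the gas phase. One functional remains, on that same basis set. From B3LYP-D3(BJ)/def2-SVP to ωB97M-V/def2-TZVP//B3LYP-D3(BJ)/def2-SVP the barrier, counted from the separated molecules, rises by 2.4 kcal/mol; both barriers are in electronic energy in the gas phase.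

Now we write the barriers in a column, in the same order of levels. The reference at the head of the column is an 8.9 kcal/mol barrier above the separated molecules, in electronic energy at B3LYP-D3(BJ)/def2-SVP in the gas phase. Beneath it we write an 8.3 kcal/mol barrier above the separated molecules, in electronic energy at PBE0-D3(BJ)/def2-SVP//B3LYP-D3(BJ)/def2-SVP in the gas phase. The next line carries an 11.1 kcal/mol barrier above the separated molecules, in electronic energy at M06-2X/6-311+G(d,p)//B3LYP-D3(BJ)/def2-SVP in the gas phase. Under that stands a 13.0 kcal/mol barrier above the separated molecules, in electronic energy at M06-2X/def2-TZVP//B3LYP-D3(BJ)/def2-SVP in the gas phase. The column closes with an 11.3 kcal/mol barrier above the separated molecules, in electronic energy at ωB97M-V/def2-TZVP//B3LYP-D3(BJ)/def2-SVP in the gas phase.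

What energy separates the two sides of the arrow, with the new ring closed on the right? We start a second column for that question. At its head we place a reaction energy of -57.9 kcal/mol between the separate, relaxed molecules of the two sides, in electronic energy at B3LYP-D3(BJ)/def2-SVP in the gas phase. Beneath it we write a reaction energy of -66.2 kcal/mol between the separate, relaxed molecules of the two sides, in electronic energy at PBE0-D3(BJ)/def2-SVP//B3LYP-D3(BJ)/def2-SVP in the gas phase. The next line carries a reaction energy of -59.3 kcal/mol between the separate, relaxed molecules of the two sides, in electronic energy at M06-2X/6-311+G(d,p)//B3LYP-D3(BJ)/def2-SVP in the gas phase. Under that stands a reaction energy of -56.5 kcal/mol between the separate, relaxed molecules of the two sides, in electronic energy at M06-2X/def2-TZVP//B3LYP-D3(BJ)/def2-SVP in the gas phase. This column closes with a reaction energy of -62.0 kcal/mol between the separate, relaxed molecules of the two sides, in electronic energy at ωB97M-V/def2-TZVP//B3LYP-D3(BJ)/def2-SVP in the gas phase.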